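`C[C:5]1=[C:2](c2ccccn2)[C@H:6]2CC[C@@H:3]1[C:9]2=[O:8]>>C[C:5]1=[CH:3]CC[CH:6]=[C:2]1c1ccccn1.[C-:9]#[O+:8]`

`C[C:5]1=[C:2](c2cccc(F)c2)[C@@H:6]2CC[C@H:3]1[C:9]2=[O:8]>>C[C:5]1=[CH:3]CC[CH:6]=[C:2]1c1cccc(F)c1.[C-:9]#[O+:8]`

Each of the two reactions drawn here, read from left to right, is a cheletropic loss of carbon monoxide from a cyclic ketone to a diene.

Put a 2-pyridyl group or a 3-fluorophenyl group on C2: that is the one change in constitution between the 2-pyridyl member and the 3-fluorophenyl member, and every other atom of the two ketones is drawn alike, except that the bridgeheads C3 and C6 are drawn in mirror-image configurations, which does not affect the barriers. In the 2-pyridyl member the ring is joined to C2 through the carbon next to the ring nitrogen; in the 3-fluorophenyl member it is a benzene ring with fluorine meta to that join. Each starting ketone is built on a six-membered carbon ring: C2, C5, C3, two methylene carbons and C6. The carbonyl carbon C9 bridges that ring from C3 to C6 and carries O8. C2 and C5 share the ring's double bond, and C5 carries a methyl group. In both reactions C6-C9 and C3-C9 break, and no new bond forms between atoms that were apart. C9 leaves with O8 as carbon monoxide. C6-C2 rises to a double bond, C5-C3 rises to a double bond, C9-O8 rises to a triple bond, and C2-C5 drops to a single bond. The changed group sits on C2, which is not an end of either breaking bond. C2 is bonded directly to C6, an end of C6-C9, and stands two bonds from C3 through C5. The products are carbon monoxide and a six-membered ring diene, still carrying the methyl group on C5 and the changed group on C2.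

The barriers are told at B3LYP-D3(BJ)/def2-SVP, in the gas phase, all of them; for either member a barrier is the height above the reactant at its lowest located minimum; which barrier is the lower is said only for gaps over 1.0 kcal/mol; one set of geometries, from B3LYP-D3(BJ)/def2-SVP, serves both kinds of energy, and the harmonic frequencies come from there too; the zero-point-corrected energy is the electronic energy plus the zero-point energy of the harmonic vibrations.

The barriers in electronic energy are 37.7 kcal/mol for the 2-pyridyl member and 36.5 kcal/mol for the 3-fluorophenyl member; the gap is 1.2 kcal/mol, and the lower barrier is the 3-fluorophenyl member's.

In the zero-point-corrected energy the calculation gives 35.1 kcal/mol for the 2-pyridyl member and 33.8 kcal/mol for the 3-fluorophenyl member: the 3-fluorophenyl member has the lower one, by 1.3 kcal/mol.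

The change from electronic energy to the zero-point-corrected energy moves the 2-pyridyl member's barrier by -2.6 kcal/mol and the 3-fluorophenyl member's by -2.7 kcal/mol; taken as the 3-fluorophenyl member's barrier less the 2-pyridyl member's, the gap is -1.2 kcal/mol in electronic energy and -1.3 kcal/mol in the zero-point-corrected energy, a move of 0.1 kcal/mol.

Taking the counted pairs of the class together, 320 pairs of 264 reactions, a single barrier moves by a median of 2.6 kcal/mol, the gap of a pair by a median of 0.1 kcal/mol, signs left aside; eight of ten gaps keep within 0.2 kcal/mol; among the 131 pairs with a called gap in electronic energy the order is the same in the zero-point-corrected energy for 125, the other way round for none and too close to call for 6; the count holds this pair too.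

Should a further pair of this class come up, the estimate of the gap in the zero-point-corrected energy is the gap in electronic energy, to within 0.2 kcal/mol in eight cases of ten; a barrier by itself moves by 2.6 kcal/mol in the median, at least twice as far as a gap (0.1 kcal/mol); these numbers leave aside how near the harmonic treatment comes to the truth.

The gap of this pair moves by 0.1 kcal/mol, which lies within the 0.2 kcal/mol of eight in ten; the order of the two holds, with the 3-fluorophenyl member the lower in electronic energy as in the zero-point-corrected energy.

How often such an estimate holds was counted on some computed cases of the class; for further cases it may hold less often.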